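The bonds to be broken in `CN(C)[C@H]1[C@H](C#N)[C@@H:5]2[CH:2]=[CH:6][C@H:7]1[C:8](=O)[O:3]2>>O=[C:8]=[O:3].CN(C)[C@H]1[C@H](C#N)[CH:5]=[CH:2][CH:6]=[CH:7]1` are C7-C8 and C5-O3.

The step drawn here, read from left to right, is a retro-Diels-Alder loss of carbon dioxide from the bicyclic adduct of a 2-pyrone and an alkene.

The reactant is a bicyclic ester whose two bridgeheads, C5 and C7, each bear one hydrogen. Three bridges of two atoms join them: the double bond between C2 and C6; the ester unit of C8, with its carbonyl oxygen, and the ring oxygen O3; and a pair of saturated carbons, one bearing a cyano group and the other a dimethylamino group. Each pair of bridges closes a six-membered ring. C5 is bonded to the carbon with the cyano group, and C7 to the carbon with the dimethylamino group. One product is carbon dioxide, in which C8 holds its carbonyl oxygen and O3, and O3-C8 rises to a double bond. The other product is a six-membered carbon ring. In it, C2-C5 rises to a double bond, C7-C6 rises to a double bond, and C6-C2 drops to a single bond, which gives the conjugated diene C5, C2, C6, C7. C5 and C7 are stereocentres in the reactant and alkene carbons in this diene.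

Every barrier is taken from the reactant at its lowest located minimum; every structure stays as optimised in the gas phase; a solvent model changes the energy alone; one level serves throughout, B3LYP-D3(BJ)/def2-SVP, and the energies are electronic.

The barrier of this step is 32.4 kcal/mol in a conductor-like polarizable continuum model of acetonitrile, 32.6 kcal/mol in the SMD (solvation model based on density) continuum model of acetonitrile: a change of +0.2 kcal/mol.

Looking at all 400 counted steps of this class, the median of the shifts is +0.3 kcal/mol, and +0.1 kcal/mol to +0.4 kcal/mol is the span of eight in ten; this step, itself counted, lies within that span.

Where a further step of this class comes in, the class's rule gives that step's barrier in the SMD model of acetonitrile as the one in the conductor-like model of acetonitrile plus 0.3 kcal/mol; the margin on that is 0.2 kcal/mol, the span's greatest distance from the median; the margin is as wide as the shift scatters in the class and says nothing of a model's accuracy; with 0.2 kcal/mol of margin on 0.3 kcal/mol, eight cases of ten share the sign of the shift, while its size runs from +0.1 kcal/mol to +0.4 kcal/mol.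

Carried out on this step, the rule gives 32.4 kcal/mol plus 0.3 kcal/mol, that is 32.7 kcal/mol, and the calculation in the SMD model of acetonitrile has 32.6 kcal/mol; the gap, 0.1 kcal/mol, lies inside the margin; the barrier in the conductor-like model of acetonitrile, left as it is, lies 0.2 kcal/mol from the value computed in the SMD model of acetonitrile. On the same geometries the more reliable ωB97M-V/def2-TZVP puts this step's gas-phase barrier 7.2 kcal/mol higher than B3LYP-D3(BJ)/def2-SVP does.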